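Before any number, what do the drawn structures say? The reactant is `C#[C:2][CH:5](N)[O:4][C:8](C)=O`. C5 carries four different neighbours: a hydrogen, an amino group, the ethynyl carbon C2 and the ester oxygen O4. O4 in turn is bonded to C8, the carbonyl carbon of an acetyl group, which also holds a methyl group and its own carbonyl oxygen. The products are `N[CH:5]=[O:4]` and `C#[C:2][C:8](C)=O`.

What has to change between the two drawings? The alkynyl carbon C2 sits on C5 in the reactant and on C8 in the product. One bond, C8-C2, forms. Two bonds, C5-C2 and C8-O4, break. C5-O4 rises to a double bond. The reacting atoms C2, C5, O4 and C8 form a ring of four atoms at the transition state.

What has to be known next is whose numbers these are.

The RGD1 data set gives the saddle point and the energies: electronic energies at B3LYP-D3/TZVP in the gas phase, each side as the set optimised it, each molecule on its own. Ours, on the set's geometries, are the bond orders (Wiberg, IAO basis) and the IAO charges, at B3LYP-D3(BJ)/def2-SVP. The set assigned the saddle point to this reaction with a trained classifier, and it reports no path followed from it at a DFT level.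

How close are the four atoms at the saddle point? The optimised structure has C8-C2 at 1.97 Å and C5-C2 at 2.05 Å and C8-O4 at 1.63 Å at the transition state. Distances of different kinds of bond are hard to set against each other, and bond orders are the next thing to ask for. For the two breaking bonds, the bond order of C8-O4 at the transition state, 0.59, is larger than that of C5-C2, 0.35. The new bond shows a bond order of 0.42 for C8-C2 at the transition state, and the bond to the emerging carbonyl oxygen shows a bond order of 1.16 for C5-O4.

How much of its own change does each bond show in this one picture? On the shares: C8-C2 stands at 40% of its change in bond order, C5-C2 stands at 66% of its change in bond order, and C8-O4 stands at 45% of its change in bond order. Over all of them, the three forming and breaking bonds have made 50% of their change in bond order on average.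

Does the saddle point look like the reactant or like the products? By that measure, this is a central transition state.

Only now the energy. How high is a four-membered arrangement of this kind? The calculation finds a 59.1 kcal/mol barrier above the reactant. How do the two sides compare? Computed for the step is a reaction energy that comes to 4.4 kcal/mol. And what of the way back? For the back reaction there is a reverse barrier above the separate products that comes to 54.7 kcal/mol.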